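How much energy does this ring closure cost, and where does it finish?

The step as drawn: `c1c(n(-c2c([nH]c(c2Cl)Cl)C(c2c(O)cc(C#C)cc2)=O)c(Cl)c1Cl)C(=O)c1ccc(C#C)[c:7]c1OC[CH:6]=[CH2:2]>>O=C(c1c(cc(C#C)cc1)O)c1[nH]c(Cl)c(Cl)c1-n1c(C(c2c3OC[CH:6][CH2:2][c:7]3c(cc2)C#C)=O)cc(c1Cl)Cl`

The change drawn is a closure of a six-membered ring by an aryl radical on an allyl group.

Reading the left side: C7 is the aromatic carbon with the unpaired electron. One neighbour of C7 bears an ethynyl group, and the other bears the ether oxygen. From that oxygen a methylene group leads to C6, and C6 is double-bonded to the terminal carbon C2. On the right side, C7 and C2 are joined and C6 carries the unpaired electron. So one bond forms, C7-C2, and C6-C2 drops to a single bond.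

Note for later: the drawing changes nothing in the two chlorinated pyrrole rings, the two ketones, the phenol ring or the second ethynyl group. The ketone on the radical's own ring stands next to the carbon with the ether oxygen.

Two things to ask about the transition state. How far apart are C7 and C2 there? And how much has the double bond stretched?

The calculation yields C7-C2 measuring 2.32 Å at the transition state, against a C7-C2 distance of 1.51 Å in the path's last minimum. For the double bond, the three structures give C6-C2 measuring 1.32 Å at the path's reactant end, a C6-C2 distance of 1.34 Å in the transition structure and a C6-C2 distance of 1.48 Å at the product end of the path.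

Now the energies, my opening question. Here barriers start from the minimum on the reactant side, as gas-phase electronic energy. The coordinates and energies come from OrbMol v2, which is a neural network potential.

How high is the climb to that transition state? This closure has a 7.5 kcal/mol barrier. The path was traced from a single starting conformer.

And where does the step finish? The computed answer is a reaction energy of -40.1 kcal/mol, between the two end minima. The potential was built to copy ωB97M-V with def2-TZVPD.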